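`[CH2:4]1[N:8]([CH2:3][C@@H:7]([CH2:1][C@H:5]1[CH3:2])[CH3:6])C(=O)[C@@H](NC(=O)C)[C@@H]1[C@@H](N=C(N)N)C[C@@H](C(=O)O)C1`

The molecule holds a piperidine ring and a cyclopentane ring, joined by a short link: the ring nitrogen N8 carries a carbonyl group, and the carbonyl carbon is bonded to a carbon that bears an acetamide group and the cyclopentane ring. The structure is `[CH2:4]1[N:8]([CH2:3][C@@H:7]([CH2:1][C@H:5]1[CH3:2])[CH3:6])C(=O)[C@@H](NC(=O)C)[C@@H]1[C@@H](N=C(N)N)C[C@@H](C(=O)O)C1`. The cyclopentane ring also carries a carboxylic acid and a guanidine group, and the piperidine ring carries methyl groups C2 and C6 on C5 and C7. The moving part is the piperidine ring itself, N8-C3-C7-C1-C5-C4. What happens here is a piperidine ring moving out of its chair. C2 on C5 is axial and C6 on C7 is equatorial in the starting chair. The source of both energies and geometries is OrbMol v2, a neural network potential. The path starts from this chair, which need not be the lower one.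

The forecaster reasoned from the drawing alone. The acyl group on N8 held that nitrogen nearly flat, which flattened the chair at that end and made leaving it slightly easier than in a plain carbon ring, with torsion about the ring bonds at the amide costing less. The axial methyl on C5 had a true syn-axial partner only in the hydrogen on C7, as the flat N8 on the other side offered no axial substituent, and the forecaster judged its penalty modest. Reaching the twist-boat was expected to relieve that contact and place the end state lower than the usual gap between a twist-boat and a chair. The way up was pictured through a half-chair-like geometry with eclipsing around C5-C1-C7, where the methyls added a torsional cost that the relief and the flat nitrogen offset. The large side chain, with its acetamide, guanidine and acid groups, was taken as a spectator lying away from the ring, with small contacts at the hydrogens on C3 and C4 and any hydrogen bonds holding throughout.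

A chair lies at the start and a twist-boat at the end. The ring's puckering amplitude is 0.57 Å in the chair, 0.58 Å at the transition state and 0.73 Å in the twist-boat. The total of the bond angles around N8 goes from about 355° in the chair to 360° in the transition state and to about 360° in the twist-boat. The zero is the starting form, with gas-phase electronic energy. The path crosses an 8.9 kcal/mol barrier. The barrier comes from one initial conformer. For the barrier the guess stood at 9.5 kcal/mol, 0.6 kcal/mol too high. The end lies 6.5 kcal/mol above the start. The guess of 4.2 kcal/mol for end minus start was 2.3 kcal/mol too low. The potential aims to copy ωB97M-V/def2-TZVPD. The twist-boat keeps a return barrier of 2.4 kcal/mol. This is the first leg of a ring inversion; the way on to the other chair was not computed.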